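Here is the drawing I work from: `c1ccc([N+:3](=[CH2:4])[O-:7])cc1.C=CC[CH:9]=[CH2:5]>>C=CC[C@@H:9]1[CH2:4][N:3](c2ccccc2)[O:7][CH2:5]1`. The forecaster reasoned from this drawing alone that the groups on the reacting atoms would set the difference between the two new bonds. The step drawn here, read from left to right, is a 1,3-dipolar cycloaddition of a nitrone to an alkene. Partner A is `[CH2:4]=[N+:3]([O-:7])c1ccccc1`, which bears N3, C4 and O7, and partner B is `C=CC[CH:9]=[CH2:5]`, which bears C5 and C9.

I read the structures next. N3 bears the phenyl ring and stands between C4 and O7. N3 carries the formal positive charge. O7 carries the formal negative one. C4 carries only hydrogens. C5 is a bare methylene end. C9 carries the allyl chain, and the double bond at the other end of that chain takes no part. Two bonds form, C4-C9 and O7-C5. C4-N3 drops to a single bond, and C9-C5 drops to a single bond. The product holds a five-membered ring of C4, N3, O7, C5 and C9. These are the bonds I track.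

I follow the forecaster's reasoning now. The forecaster judged that the phenyl group on N3 would cost little at the carbon end of the dipole. The forecaster reasoned that C4 would have to come close to the allyl chain on its way to C9. Bond formation at C9 should trail for that reason. The oxygen end should reach the bare C5 more freely. The forecaster concluded that C4-C9 would be the longer bond at the saddle point and that O7-C5 would be the shorter. The forecaster judged that the alkene was plain and unactivated. The forecaster argued that the substituted carbon would raise the barrier slightly by taking the carbon-carbon bond. The forecaster expected the transition state to sit centrally on the path.

I turn to the calculation now. What kind of path is it? The path has a single stage.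

I go to the saddle point and take the carbon-carbon bond. The optimised structure has C4-C9 at 2.18 Å at the transition state. The forecast of 2.30 Å for C4-C9 came out 0.12 Å too long, which counts as a hit.

Next I take the carbon-oxygen bond. The same structure has O7-C5 at 2.19 Å. The forecast of 2.12 Å for O7-C5 came out 0.07 Å too short, which counts as a hit.

I check the same two bonds in the finished ring. The closed ring has C4-C9 at 1.55 Å at the product end of the path and O7-C5 at 1.44 Å.

Lengths are one measure. I want bond orders too. The bond orders are of Wiberg's kind, in the IAO basis and the charges are IAO charges, at B3LYP-D3(BJ)/def2-SVP. The two new bonds show C4-C9 with a bond order of 0.38 at the transition state and O7-C5 with a bond order of 0.32. The three bonds inherited from the partners show C4-N3 with a bond order of 1.34, C9-C5 with a bond order of 1.55 and N3-O7 with a bond order of 1.22.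

How far have the new bonds come? C4-C9 has covered 38% of the way to its product bond order, and O7-C5 has covered 32% of the way to its product bond order. The forecaster's guess that bond formation at C9 would trail does not hold by this measure: C4-C9 is slightly ahead. The two forming bonds have made 35% of their change in bond order on average. The same structure carries a synchronicity of 0.92 at the transition state. Where on the path does that put the saddle point? The blind forecast that the transition state would be central does not hold: the transition state is early.

Does charge pass between the partners? Partner A has taken up 0.03 e of charge at the transition state, and partner B has given up 0.03 e of charge at the transition state. I compare the two crossings of the frontier orbitals. The gap from the HOMO of partner A to the LUMO of partner B at B3LYP-D3(BJ)/def2-SVP, 6.1 eV, is larger than the gap from the HOMO of partner B to the LUMO of partner A at B3LYP-D3(BJ)/def2-SVP, 5.5 eV.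

Now I need energies. Unless something else is named, an energy here is an electronic energy at ωB97M-V/def2-TZVP on geometries from B3LYP-D3(BJ)/def2-SVP in the gas phase and a barrier is counted from the complex of the two partners. I start with the two ends of the path. The step closes with a reaction energy of -34.5 kcal/mol at ωB97M-V/def2-TZVP//B3LYP-D3(BJ)/def2-SVP in the gas phase, in electronic energy, between the minima at the two ends of the path.

What does it cost to distort each partner? The electronic distortion energy of partner A at B3LYP-D3(BJ)/def2-SVP in the gas phase, 10.8 kcal/mol, is larger than that of partner B, 8.5 kcal/mol. The two distorted partners then meet, and the calculation gives an electronic interaction energy of -16.5 kcal/mol between the two distorted partners at the transition state at B3LYP-D3(BJ)/def2-SVP in the gas phase.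

Continuum models are one more check. The barrier, counted from the separated molecules, rises by 1.7 kcal/mol on the way from the gas phase into the SMD (solvation model based on density) continuum model of toluene, at B3LYP-D3(BJ)/def2-SVP, in electronic energy. The barrier, counted from the separated molecules, rises by 2.2 kcal/mol on the way from the gas phase into the SMD (solvation model based on density) continuum model of acetonitrile, at B3LYP-D3(BJ)/def2-SVP, in electronic energy.

Last comes the height of the barrier itself, level by level. The barrier in electronic energy above the complex of the two partners in the gas phase, always with the saddle point and the minima on both sides as optimised at B3LYP-D3(BJ)/def2-SVP, comes to 10.1 kcal/mol at B3LYP-D3(BJ)/def2-SVP, 11.5 kcal/mol at B3LYP/6-31G(d), 14.4 kcal/mol at M06-2X/6-311+G(d,p), 15.6 kcal/mol at ωB97X-D/def2-TZVP and 14.6 kcal/mol at ωB97M-V/def2-TZVP. The blind forecast of 15.5 kcal/mol for the barrier in electronic energy above the complex of the two partners at ωB97M-V/def2-TZVP//B3LYP-D3(BJ)/def2-SVP in the gas phase came out 0.9 kcal/mol too high, which counts as a hit.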